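`CCC[Se:8]C.C1CC1[C:6](=[O:2])[O:1][OH:3]`

Se8-O3 has to form. H3-O2 has to form. O3-H3 has to break. O3-O1 has to break. I write the step down beside these bonds: `CCC[Se:8]C.C1CC1[C:6](=[O:2])[O:1][OH:3]>>CCC[Se@@:8](C)=[O:3].C1CC1[C:6]([OH:2])=[O:1]`. As drawn, from left to right, this step is an oxidation of a selenide to the selenoxide by a peracid.

Now I read the partners. In `CCC[Se:8]C`, Se8 carries a methyl group and a propyl chain. In `[O:2]=[C:6]([O:1][OH:3])C1CC1`, a ring of three carbons hangs on C6. C6 has O2 as its double-bonded oxygen and O1 as its single-bonded oxygen. O1 is bonded to O3. O3 carries H3. So the chain runs C6, O1, O3, H3.

Now the right side. In `CCC[Se@@:8](C)=[O:3]`, O3 is bonded to Se8. In `[O:1]=[C:6]([OH:2])C1CC1`, the former H3 is on O2, and O1 is the double-bonded oxygen on C6. So O3 ends up on the selenium atom, and H3 ends up on the other oxygen of the acid group. C6-O2 drops to a single bond. O1-C6 rises to a double bond.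

That settles the drawing. I follow the path from the reactant end and read the atoms as I go. Energies are given in electronic energy at B3LYP-D3(BJ)/def2-SVP in the gas phase and a barrier is counted from the complex of the two partners, unless something else is named. By bond order is meant the Wiberg bond order in the IAO basis.

I look at Se8, O3, H3, O2 and O1. In the calculation, 1% into the stretch of the path in which the bonds change, the electronic energy at B3LYP-D3(BJ)/def2-SVP in the gas phase stands at 5.2 kcal/mol above the complex of the two partners; Se8-O3 is 2.62 Å long (bond order 0.10), H3-O2 is 1.81 Å long (0.08), O3-H3 is 0.99 Å long (0.76), O3-O1 is 1.49 Å long (0.88).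

Where does the transition state lie? The transition state lies at 30% of the stretch of the path in which the bonds change.

How far have the bonds come there? Judged by how far the bond changes have come at the transition state, 21% on average (under 40% early, over 60% late), the transition state is early; the per cent of the stretch says where it lies on the way, which is another measure.

Which bonds are further along at that point? O3-O1 is further along than O3-H3 at the transition state, and Se8-O3 is further along than H3-O2 at the transition state.

How high is that transition state? The climb comes out as an 8.6 kcal/mol barrier at B3LYP-D3(BJ)/def2-SVP in the gas phase, in electronic energy, above the complex of the two partners. Beside it stands a 17.2 kcal/mol barrier at ωB97M-V/def2-TZVP//B3LYP-D3(BJ)/def2-SVP in the gas phase, in electronic energy, above the complex of the two partners.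

Do the bonds change together or one after the other? Along the path O3-O1 changes before H3-O2, and along the path Se8-O3 changes before O3-H3. Along the path H3-O2 and O3-H3 change together. The path runs in one stage.

Where on the stretch does each bond make its change? O3-O1 is half changed at 38% of the stretch of the path in which the bonds change, and Se8-O3 is half changed at 48% of that stretch. H3-O2 is half changed at 91% of that stretch, and O3-H3 is half changed at 92% of that stretch.

Now I return to the same atoms, with H3 and O2 in view, then Se8 and O1. On the computed path, 99% into the stretch of the path in which the bonds change, the electronic energy at B3LYP-D3(BJ)/def2-SVP in the gas phase stands at 12.6 kcal/mol below the complex of the two partners; Se8-O3 is 1.77 Å long (bond order 1.03), H3-O2 is 1.13 Å long (0.57), O3-H3 is 1.42 Å long (0.28), O3-O1 is 2.36 Å long (0.03).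

The path goes on beyond the point at 99% of that stretch: the energy there is still 28.8 kcal/mol above the minimum at the product end of the path. The step comes with a reaction energy of -41.4 kcal/mol at B3LYP-D3(BJ)/def2-SVP in the gas phase, in electronic energy, between the minima at the two ends of the path.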